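On the imine side of `[N:2](=[CH:5]\c1c2ccc(Cl)cc2[nH]c1Cl)/c1ccc(cc1)F.O=[C:4]([C@@H]1CCC[N:6]1[C:1]1CCCC[CH:9]=1)[OH:8]>>[C@H:9]1([C@@H:5](c2c(Cl)[nH]c3cc(Cl)ccc23)[NH:2]c2ccc(cc2)F)/[C:1](CCCC1)=[N+:6]1\CCC[C@H]1[C:4](=O)[O-:8]`, C5 carries one hydrogen and an indole ring with two chlorine atoms, and N2 carries a fluorophenyl ring. In the other partner, N6 belongs to the proline ring and also bears C1, and C1 is double-bonded to C9 within a cyclohexene ring. The ring carbon next to N6 bears the carboxylic acid, whose O8 holds H8. Comparing the two sides, C5-C9 forms, N2-H8 forms and H8-O8 breaks. C1-C9 drops to a single bond, N6-C1 becomes a double bond and N2-C5 drops to a single bond. In the product N6 carries a positive formal charge and O8 a negative one.

What happens here is an addition of a proline enamine to an imine.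

The forecaster reasoned that attractive contacts between the partners should offset much of the intrinsic barrier. The forecaster argued that the indole ring should donate strongly into the imine and make it a poor electrophile. Losing this conjugation should raise the cost. It reasoned that only the proton transfer should support the developing charge separation. The forecaster expected the saddle point to lie above the isolated molecules. For the overall balance, the forecaster argued that a new carbon-carbon sigma bond replacing two pi bonds should be favourable. The forecaster judged that the iminium and carboxylate charges of the product should carry a penalty. It reasoned that the closeness of those charges and a contact from the new amine proton to the carboxylate should recover much of that penalty. The forecaster expected the product side to lie below the reactants.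

To put numbers on these questions, gas-phase electronic energy is meant, measured from the isolated molecules, where nothing else is named. The source of energies and structures is a neural network potential, OrbMol v2.

The calculation assigns the step a barrier that comes to 6.3 kcal/mol in electronic energy above the separate molecules. The blind guess of 6.0 kcal/mol for the barrier in electronic energy above the separate molecules lay 0.3 kcal/mol too low. A single initial conformer stands behind the barrier.

The same saddle point carries other figures in other kinds of energy. The treatment of low modes after Grimme gives each vibration an entropy between that of a harmonic oscillator and that of a free rotor, closer to the rotor the softer the vibration, while zero-point energy and enthalpy stay harmonic. In free energy this step has a barrier that comes to 23.8 kcal/mol in free energy (low modes treated after Grimme, at 298 K and 1 atm) above the separate molecules. In free energy, the barrier from the isolated molecules is 17.5 kcal/mol above its value in electronic energy.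

The zero of the count is open to choice as well. In electronic energy a second zero yields a barrier that comes to 20.5 kcal/mol in electronic energy above the partners' complex. The electronic barrier is 14.2 kcal/mol higher from the complex of both partners than from the separate molecules. In free energy the same zero yields a barrier that comes to 22.6 kcal/mol in free energy above the partners' complex.

What remains is where the step leads. This step has a reaction energy that comes to -9.5 kcal/mol in electronic energy between the separate, relaxed molecules of both sides. The blind forecast of -8.0 kcal/mol for the reaction energy in electronic energy between the separate, relaxed molecules of the two sides came out 1.5 kcal/mol too high. The calculation also finds a reaction energy that comes to 4.7 kcal/mol in electronic energy from start to end of the path (the zero here is the complex, not the separated molecules). The potential imitates ωB97M-V/def2-TZVPD. The energy of the saddle point was lowered by three tenths of a kcal/mol, to match DFT on related steps.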